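Three bonds change in `C[O:6][C:5]Cl.C[SiH:1](C)c1ccc(F)cc1>>C[O:6][C@H:5](Cl)[Si:1](C)(C)c1ccc(F)cc1`: C5-Si1 forms, C5-H1 forms and Si1-H1 breaks. On the left, C5 has only two neighbours, O6 and a chlorine, while Si1 carries two methyl groups, a fluorophenyl ring and H1. On the right, C5 has four neighbours: O6, the chlorine, Si1 and the former H1. The step drawn here, read from left to right, is an insertion of a singlet carbene into the Si-H bond of a hydrosilane.

One saddle point stands between these two ends. How high is it? And when somebody quotes a barrier for this step, which number are they quoting, and what separates it from the next one?

What follows is electronic energy at ωB97M-V/def2-TZVP on geometries from B3LYP-D3(BJ)/def2-SVP in the gas phase, with each barrier counted from the separated molecules, wherever nothing else is named. On that footing the step has a barrier of 7.7 kcal/mol at ωB97M-V/def2-TZVP//B3LYP-D3(BJ)/def2-SVP in the gas phase, in electronic energy, above the separated molecules.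

Electronic energy is the starting point for the other kinds. Zero-point energy is the vibrational energy a molecule keeps in its ground state. With it counted in, the step has a barrier of 8.3 kcal/mol at ωB97M-V/def2-TZVP//B3LYP-D3(BJ)/def2-SVP in the gas phase, in electronic energy with zero-point energy, above the separated molecules. The same comparison can be made at the level that supplied the structures, and there at B3LYP-D3(BJ)/def2-SVP in the gas phase, electronic energy with zero-point energy in place of electronic energy moves the barrier, counted from the separated molecules, by 0.6 kcal/mol: the two values count as about the same.

Enthalpy comes next, and the calculation puts the step at a barrier of 8.0 kcal/mol at ωB97M-V/def2-TZVP//B3LYP-D3(BJ)/def2-SVP in the gas phase, in enthalpy, above the separated molecules. The matching comparison runs the same way: at B3LYP-D3(BJ)/def2-SVP in the gas phase, enthalpy in place of electronic energy moves the barrier, counted from the separated molecules, by 0.3 kcal/mol: the two values count as about the same.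

What happens on going to free energy? The step now has a barrier of 20.9 kcal/mol at ωB97M-V/def2-TZVP//B3LYP-D3(BJ)/def2-SVP in the gas phase, in free energy (harmonic, 1 atm), above the separated molecules. Here, at B3LYP-D3(BJ)/def2-SVP in the gas phase, free energy (harmonic, 1 atm) in place of electronic energy raises the barrier, counted from the separated molecules, by 13.2 kcal/mol.

The low modes are the next choice. Treating them differently brings a barrier of 21.7 kcal/mol at ωB97M-V/def2-TZVP//B3LYP-D3(BJ)/def2-SVP in the gas phase, in free energy (low modes after Grimme, 1 atm), above the separated molecules. For this kind, at B3LYP-D3(BJ)/def2-SVP in the gas phase, free energy (low modes after Grimme, 1 atm) in place of electronic energy raises the barrier, counted from the separated molecules, by 14.0 kcal/mol.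

The standard state is the final choice on this list. With the harmonic treatment, the step carries a barrier of 19.0 kcal/mol at ωB97M-V/def2-TZVP//B3LYP-D3(BJ)/def2-SVP in the gas phase, in free energy (harmonic, 1 M), above the separated molecules. The comparison for that kind is plain: at B3LYP-D3(BJ)/def2-SVP in the gas phase, free energy (harmonic, 1 M) in place of electronic energy raises the barrier, counted from the separated molecules, by 11.3 kcal/mol. With the low modes treated as above, the step carries a barrier of 19.8 kcal/mol at ωB97M-V/def2-TZVP//B3LYP-D3(BJ)/def2-SVP in the gas phase, in free energy (low modes after Grimme, 1 M), above the separated molecules. Again the comparison is plain: at B3LYP-D3(BJ)/def2-SVP in the gas phase, free energy (low modes after Grimme, 1 M) in place of electronic energy raises the barrier, counted from the separated molecules, by 12.1 kcal/mol.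

Now the method is swapped while the structures stay put. Keeping the structures of the saddle point and of the minima on both sides as B3LYP-D3(BJ)/def2-SVP gave them, the barrier in electronic energy above the separated molecules in the gas phase is 5.1 kcal/mol at B3LYP-D3(BJ)/def2-SVP, 3.3 kcal/mol at PBE0-D3(BJ)/def2-TZVP, 7.2 kcal/mol at ωB97X-D/def2-SVP, 8.9 kcal/mol at ωB97X-D/def2-TZVP and 7.7 kcal/mol at ωB97M-V/def2-TZVP.

Each method can then be held up against the one that made the structures. Set against B3LYP-D3(BJ)/def2-SVP, PBE0-D3(BJ)/def2-TZVP//B3LYP-D3(BJ)/def2-SVP lowers the barrier, counted from the separated molecules, by 1.8 kcal/mol; both barriers are in electronic energy in the gas phase. Set against B3LYP-D3(BJ)/def2-SVP, ωB97X-D/def2-SVP//B3LYP-D3(BJ)/def2-SVP raises the barrier, counted from the separated molecules, by 2.1 kcal/mol; both barriers are in electronic energy in the gas phase. Set against B3LYP-D3(BJ)/def2-SVP, ωB97X-D/def2-TZVP//B3LYP-D3(BJ)/def2-SVP raises the barrier, counted from the separated molecules, by 3.8 kcal/mol; both barriers are in electronic energy in the gas phase.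

Where does the step lead, once C5 holds both Si1 and the former H1?

The step has a reaction energy of -60.6 kcal/mol at ωB97M-V/def2-TZVP//B3LYP-D3(BJ)/def2-SVP in the gas phase, in electronic energy, between the minima at the two ends of the path. The calculation also gives a reaction energy of -61.9 kcal/mol at B3LYP-D3(BJ)/def2-SVP in the gas phase, in electronic energy, between the minima at the two ends of the path.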